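`[Pd+:8](<-[P:7](c1c(-c2ccccc2)cccc1)(C(C)(C)C)C(C)(C)C)(<-[OH:4][B-:2]([c:5]1ccc(cc1)F)(O)[OH:6])[c:3]1ncc(cc1[OH:1])N1C[C@H]2NC[C@@H]1C2`

Next to Pd8 sit a pyridyl ring through C3, a phosphine through P7 and a boronate through its oxygen O4. The step reads as follows: `[Pd+:8](<-[P:7](c1c(-c2ccccc2)cccc1)(C(C)(C)C)C(C)(C)C)(<-[OH:4][B-:2]([c:5]1ccc(cc1)F)(O)[OH:6])[c:3]1ncc(cc1[OH:1])N1C[C@H]2NC[C@@H]1C2>>[Pd:8]([c:3]1c([OH:1])cc(N2C[C@H]3NC[C@@H]2C3)cn1)([c:5]1ccc(cc1)F)(<-[OH:4][B:2]([OH:6])O)<-[P:7](c1c(-c2ccccc2)cccc1)(C(C)(C)C)C(C)(C)C`. The phosphine is biphenylyl di-tert-butylphosphine, bound through P7. On the other side of O4, B2 carries a fluorophenyl ring through C5 and three hydroxyl oxygens, O4 and O6 among them. The pyridyl ring also holds a bicyclic amine and a hydroxyl group, whose hydrogen is H1. C5 already touches Pd8 at the start, though the drawing shows no bond between the two. What happens here is an aryl transfer from boron to palladium (a transmetalation). The bond Pd8-C5 is completed, and C5-B2 is lost. The source of both geometries and energies is OrbMol v2 (a neural network potential).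

The forecaster saw a cationic palladium holding C3, P7 and, opposite C3, a weak contact to O4, while C5 already leaned into the site opposite P7. It judged that the tetrahedral, anionic boron made its aryl group electron-rich and its bond to C5 long and polarised toward carbon, and that charge separation inside the neutral complex pushed the aryl group onto the electrophilic metal, all the more with nothing around to stabilise the ion pair. It therefore pictured a short intramolecular shift through a ring of Pd8, O4, B2 and C5, in which the fluorophenyl ring tilted until C5 bridged metal and boron, and boron flattened toward a neutral boric acid still held through O4. With the contact already in place, it counted little reorganisation, leaving ring strain and the stretching of the bond from C5 to B2 as the main costs. It took the para fluorine to weaken the ring's nucleophilicity a little and the phosphine opposite to resist a tight bond from Pd8 to C5, and it treated the hydroxyl and the bicyclic amine as spectators. It concluded that the barrier would be modest and the saddle point fairly early and bridged.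

Turning to the calculation, the energies come first. The measure is gas-phase electronic energy, from the starting form. The step passes over a barrier of 10.4 kcal/mol. The barrier belongs to a single starting conformer. The guess for the barrier, 9.0 kcal/mol, came out 1.4 kcal/mol too low. End minus start is -0.2 kcal/mol, too little to call one the lower. The potential was fitted to ωB97M-V with def2-TZVPD. The geometry comes next. Around Pd8, C5 faces P7 and O4 faces C3 at the saddle point. Pd8-C5 is 2.36 Å in the first minimum, 2.15 Å at the saddle point and 2.04 Å in the second minimum. For the forming bond at the saddle point the guess stood at 2.24 Å, 0.09 Å too long. C5-B2 runs from 1.66 Å in the first minimum to 2.01 Å at the saddle point. The guess for the breaking bond at the transition state, 1.85 Å, was 0.16 Å too short. Pd8-O4 goes from 2.19 Å in the first minimum to 2.22 Å in the transition structure, and B2-O4 goes from 1.53 Å through 1.46 Å at the saddle point to 1.40 Å. At the transition state Pd8-C3 measures 1.97 Å; it is 1.96 Å in the first minimum and 1.98 Å in the second minimum. The angle C3-Pd8-O4 is 160° in the first minimum, 162° in the transition state and 167° in the second minimum. In the first minimum the distance H1···O6 is 2.0 Å, at the saddle point 2.0 Å, in the second minimum 2.8 Å. Only this step of the cycle was computed.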